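Look at the two molecules on the board and start with what you can read off the drawing. In `CCC(=O)c1cccc([C:7]#[N+:5][S-:3])c1`, C7 carries an aryl ring, and that ring also bears a ketone group with an ethyl arm. N5 stands next to C7 with a formal positive charge, and S3 closes the chain with a formal negative charge. In `[CH:6]#[C:1]Br`, a triple bond joins C1 and C6; C1 carries the bromine and C6 carries a hydrogen.

What can these two do? C7 and S3 are the reacting ends of the first molecule, and each must bond to one alkyne carbon. You have two ways to pair them. On the substituted carbon at sulfur path, C7-C6 forms and S3-C1 forms. Its product is `CCC(=O)c1cccc(-[c:7]2[cH:6][c:1](Br)[s:3][n:5]2)c1`, with the bromine on the ring carbon next to sulfur. On the substituted carbon at carbon path, C7-C1 forms and S3-C6 forms. Its product is `CCC(=O)c1cccc(-c2nscc2Br)c1`, with the bromine on the ring carbon beside the one that carries the aryl ring.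

What would you expect from the structures alone? The forecaster reasoned that the reactivity of the first molecule would rest on its highest occupied orbital, concentrated on sulfur. The forecaster argued that the accepting orbital of the alkyne would be weighted toward C1. It reasoned that pairing S3 with C1 should match these two orbitals. It also reasoned that bromine would stand beside the aryl ring during the approach on the substituted carbon at carbon path, and that this would burden the forming C7-C1 bond. It thought that the long sulfur-carbon contact would leave the bromine room on the other path. The forecaster expected that the substituted carbon at sulfur path would have the lower barrier.

Energies are given in electronic energy at ωB97M-V/def2-TZVP//B3LYP-D3(BJ)/def2-SVP in the gas phase, unless something else is named, and a barrier is counted from the separated molecules. The blind forecast that the substituted carbon at sulfur path would have the lower barrier does not hold: the barrier in electronic energy above the separated molecules at ωB97M-V/def2-TZVP//B3LYP-D3(BJ)/def2-SVP in the gas phase on the substituted carbon at carbon path, 12.5 kcal/mol, and that on the substituted carbon at sulfur path, 12.0 kcal/mol, are about the same.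

Now follow the substituted carbon at sulfur path to its saddle point. The optimised structure has 2.33 Å for C7-C6 and 2.78 Å for S3-C1 at the transition state of the substituted carbon at sulfur path. Bond orders are Wiberg bond orders in the IAO basis, at B3LYP-D3(BJ)/def2-SVP. How far have the two new bonds come? C7-C6 stands at 18% of its change in bond order at the transition state of the substituted carbon at sulfur path, and S3-C1 stands at 16% of its change in bond order. Set side by side, C7-C6 and S3-C1 are about equally far along at the transition state of the substituted carbon at sulfur path.

Turn to the substituted carbon at carbon path. Its saddle point has 2.40 Å for C7-C1 and 2.67 Å for S3-C6 at the transition state of the substituted carbon at carbon path. And the bond orders there? C7-C1 stands at 17% of its change in bond order, and S3-C6 stands at 20% of its change in bond order. Comparing the pair, at the transition state of the substituted carbon at carbon path, S3-C6 and C7-C1 are about equally far along.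

What can you say of the two heights from the common zero? The barrier in electronic energy above the separated molecules at ωB97M-V/def2-TZVP//B3LYP-D3(BJ)/def2-SVP in the gas phase of the substituted carbon at sulfur path and that of the substituted carbon at carbon path lie 0.5 kcal/mol apart, which counts as about the same. The substituted carbon at sulfur path and the substituted carbon at carbon path lie too close to name a winner.

Where along the reaction do the two saddle points stand? The transition state is early in both paths.

And what of the two products? The reaction energy in electronic energy between the separate, relaxed molecules of the two sides at ωB97M-V/def2-TZVP//B3LYP-D3(BJ)/def2-SVP in the gas phase on the substituted carbon at carbon path, -91.2 kcal/mol, and that on the substituted carbon at sulfur path, -91.6 kcal/mol, are about the same.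

One further pair of barriers remains for you to read. The barrier in electronic energy above the separated molecules at B3LYP-D3(BJ)/def2-SVP in the gas phase on the substituted carbon at carbon path, 9.1 kcal/mol, is higher than that on the substituted carbon at sulfur path, 7.9 kcal/mol.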